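Take nothing on trust beyond the drawing, and begin at the reactant end of the path: `C[Si](C)(C)C[C@@H:3]1[CH2:8][N:6]1[N:5]=O>>C[Si](C)(C)C[CH:3]=[CH2:8].O=[N+:5]=[N-:6]`. The reactant `C[Si](C)(C)C[C@@H:3]1[CH2:8][N:6]1[N:5]=O` holds a three-membered ring of C3, C8 and N6. C3 carries a hydrogen and the trimethylsilylmethyl group, C8 is a ring methylene, and N6 bears N5, the nitrogen of the nitroso group. On the right side stand two molecules. In `[CH2:8]=[CH:3]C[Si](C)(C)C`, C3 and C8 share a double bond and the silicon group is still on C3. In `[N-:6]=[N+:5]=O`, N6 is bonded to N5 alone, and N5 keeps its oxygen. As drawn, from left to right, this step is a cheletropic loss of nitrous oxide from an N-nitrosoaziridine.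

Read off the two sides, C3-N6 breaks and C8-N6 breaks, so N6 leaves the carbons entirely. C3-C8 rises to a double bond, and N6-N5 rises to a double bond. The drawing says which bonds change; it says nothing on their timing or on the price. Those are for the calculation to settle. The level is B3LYP-D3(BJ)/def2-SVP in the gas phase and the energies are given in electronic energy, unless something else is named; a barrier is counted from the minimum at the reactant end of the path. Bond orders are Wiberg bond orders in the IAO basis.

Where do C3-N6 and C8-N6 stand at the opening of the stretch in which the bonds change? At 2% of the stretch of the path in which the bonds change the electronic energy at B3LYP-D3(BJ)/def2-SVP in the gas phase is 8.7 kcal/mol above the minimum at the reactant end of the path, with C3-N6 at 1.53 Å (bond order 0.84), C8-N6 at 1.46 Å (0.95).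

How high is the climb that N6 has to make to part from both carbons? The calculation finds a barrier of 19.9 kcal/mol in electronic energy above the minimum at the reactant end of the path at B3LYP-D3(BJ)/def2-SVP in the gas phase. Beside it stands a barrier of 24.7 kcal/mol in electronic energy above the minimum at the reactant end of the path at ωB97M-V/def2-TZVP//B3LYP-D3(BJ)/def2-SVP in the gas phase.

And where along the stretch does that summit lie? The transition state lies at 53% of the stretch of the path in which the bonds change. How far have the two ring bonds gone there, counted in bond order? The two breaking bonds have made 42% of their change in bond order at the transition state, on average: by that measure (under 40% early, over 60% late) it is central; where it lies on the way, in per cent of the stretch, is another measure.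

Do C3-N6 and C8-N6 change together, or one after the other? Along the path C8-N6 lags behind C3-N6. At what point does each of them reach the middle of its change? C3-N6 is half changed at 43% of the stretch of the path in which the bonds change, and C8-N6 is half changed at 71% of that stretch. The path runs in one stage.

Look once more at N6: how much is left of its contacts to C3 and C8 at the close of the stretch? At 97% of the stretch of the path in which the bonds change the electronic energy at B3LYP-D3(BJ)/def2-SVP in the gas phase is 3.4 kcal/mol below the minimum at the reactant end of the path, with C3-N6 at 2.61 Å (bond order 0.03), C8-N6 at 2.24 Å (0.09).

At 97% of that stretch the path is not yet at its end: the energy there lies 23.8 kcal/mol above the minimum at the product end of the path. The step carries a -27.2 kcal/mol reaction energy in electronic energy between the minima at the two ends of the path at B3LYP-D3(BJ)/def2-SVP in the gas phase.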